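Trust nothing that cannot be read off the drawing: `C[C:5]([CH3:6])=[CH:4]/[C:9](C)=[N:7]/c1cc(F)cc(F)c1>>C[C:5](=[CH2:6])/[CH:4]=[C:9](/C)[NH:7]c1cc(F)cc(F)c1`. C6 is a methyl carbon on C5, and C5 carries a second methyl group. C4 carries one hydrogen and links C5 to C9. C9 bears a methyl group and is double-bonded to N7. N7 bears a phenyl ring with two fluorines. H6 sits on C6 in the reactant and on N7 in the product.

So H6-C6 breaks and H6-N7 forms. In the drawing, C6-C5 rises to a double bond and C4-C9 rises to a double bond. C5-C4 drops to a single bond, and C9-N7 drops to a single bond. As drawn, from left to right, this step is a [1,5] sigmatropic shift of hydrogen from a methyl group, cis to the imine carbon and facing the lone pair of nitrogen, to the nitrogen of a 1-azadiene, giving a dienamine.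

The forecaster expected nitrogen as the receiving atom to make the barrier of an all-carbon shift lower, and it reasoned that the fluorinated aryl group would keep that barrier from being very low. The forecaster reasoned that bond breaking and bond making would be coupled, so that H6 should stand roughly midway between C6 and N7 with neither change leading. The forecaster judged that the overall energy change should be modest, and it expected a central transition state. The forecaster reasoned that no intermediate was possible, and it expected a single stage.

Only the calculation can test these claims. The level is B3LYP-D3(BJ)/def2-SVP in the gas phase, the energies are given in electronic energy and a barrier is counted from the minimum at the reactant end of the path, unless something else is named. By bond order is meant the Wiberg bond order in the IAO basis, by charge the IAO charge.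

Where does H6 stand between C6 and N7 at the opening of the stretch? 6% into the stretch of the path in which the bonds change, the electronic energy at B3LYP-D3(BJ)/def2-SVP in the gas phase stands at 10.1 kcal/mol above the minimum at the reactant end of the path; H6-N7 is 1.88 Å long (bond order 0.06), H6-C6 is 1.10 Å long (0.87).

And where does the transition state lie? The transition state lies at 43% of the stretch of the path in which the bonds change.

What do H6-N7 and H6-C6 look like at that saddle point? 43% into the stretch of the path in which the bonds change, the electronic energy at B3LYP-D3(BJ)/def2-SVP in the gas phase stands at 24.9 kcal/mol above the minimum at the reactant end of the path; H6-N7 is 1.31 Å long (bond order 0.44), H6-C6 is 1.39 Å long (0.45).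

Do H6-C6 and H6-N7 change together or one after the other? H6-C6 and H6-N7 are about equally far along at the transition state. As to the sequence, the blind forecast that the two bonds would change together along the path is left without a verdict here.

On the place of the saddle point, the blind forecast that the transition state would be central holds: early or late is judged here by the bond orders: on average the two forming and breaking bonds have come 52% of their way at the transition state (early under 40%, late over 60%), which makes it central; the place on the way, in per cent of the stretch, is a second measure. The blind forecast that the path would run in one stage holds: along the path the bonds change in one stage.

How high is the climb to that saddle point? The calculation reports a barrier of 29.3 kcal/mol at ωB97M-V/def2-TZVP//B3LYP-D3(BJ)/def2-SVP in the gas phase, in electronic energy, above the minimum at the reactant end of the path. Beside it stands a barrier of 24.9 kcal/mol at B3LYP-D3(BJ)/def2-SVP in the gas phase, in electronic energy, above the minimum at the reactant end of the path. The blind forecast of 30.0 kcal/mol for the barrier in electronic energy above the minimum at the reactant end of the path at B3LYP-D3(BJ)/def2-SVP in the gas phase was 5.1 kcal/mol too high.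

What remains? At 43% of the stretch of the path in which the bonds change, the path is not yet at its end: the energy there lies 21.3 kcal/mol above the minimum at the product end of the path. The calculation gives a reaction energy of 3.6 kcal/mol at B3LYP-D3(BJ)/def2-SVP in the gas phase, in electronic energy, between the minima at the two ends of the path.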